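Which atoms of these two molecules end up bonded to each other, and what does each of them carry?

Start from the groups on the reacting atoms, here in the reaction as drawn: `O=[C:7]=[CH2:5].CC[C:9]#[C:3]N(C)C(C)=O>>CC[C:9]1=[C:3](N(C)C(C)=O)[C:7](=O)[CH2:5]1`. The step drawn here, read from left to right, is a [2+2] cycloaddition of a ketene with an alkyne to a cyclobutenone.

In the ketene, C5 is a methylene end with two hydrogens. It is double-bonded to C7, and C7 also carries the oxygen. In the alkyne, a triple bond joins C3 and C9. C9 carries an ethyl group. C3 carries a nitrogen, and that nitrogen bears a methyl group and an acetyl group.

Now pair the ends of the two molecules. Two new bonds form: C5-C9 joins the methylene end to the ethyl-bearing carbon, and C7-C3 joins the oxygen-bearing carbon to the nitrogen-bearing carbon. C5-C7 drops to a single bond, and C3-C9 drops to a double bond. The drawn product has a four-membered ring, with the carbonyl carbon C7 bonded to the nitrogen-bearing C3, and the methylene C5 between C7 and the ethyl-bearing C9.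

A barrier is counted from the separated molecules; the barriers told here are electronic energies, all at B3LYP-D3(BJ)/def2-SVP; a solvent model enters by single points alone, on the geometries optimised in the gas phase. This step's barrier stands at 19.9 kcal/mol in the gas phase and at 19.2 kcal/mol in a conductor-like polarizable continuum model of toluene, and the shift is -0.7 kcal/mol. Taking the 102 counted steps of the class together, the barrier shifts by a median of -0.9 kcal/mol, in eight of ten steps by -1.5 kcal/mol to -0.2 kcal/mol; this step is one of the counted; it lies within that span. Turning to a further step of this class, take 0.9 kcal/mol off the value in the gas phase, and the result estimates that step's barrier in the conductor-like model of toluene, the margin being 0.7 kcal/mol, the farthest that the span runs from its median; the margin is as wide as the shift scatters in the class and says nothing of a model's accuracy; with 0.7 kcal/mol of margin on 0.9 kcal/mol, eight cases of ten share the sign of the shift, while its size runs from -1.5 kcal/mol to -0.2 kcal/mol: which way is settled, how far is not. Carried out on this step, the rule gives 19.9 kcal/mol less 0.9 kcal/mol, that is 19.0 kcal/mol, and the calculation in the conductor-like model of toluene has 19.2 kcal/mol, and that leaves 0.2 kcal/mol, inside the margin; without the 0.9 kcal/mol of the rule the gap is 0.7 kcal/mol.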